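`C[C@@:4]1([CH:2]=O)[CH:8]=[CH:6][CH:5]=[C:9]1C1CCCC1`

C2-C9 and C2-C4 are the two bonds to watch in `C[C@@:4]1([CH:2]=O)[CH:8]=[CH:6][CH:5]=[C:9]1C1CCCC1>>C[C:4]1=[CH:8][CH:6]=[CH:5][C@:9]1(C1CCCC1)[CH:2]=O`. The step drawn here, read from left to right, is a [1,5]-sigmatropic shift of an acyl group around a cyclopentadiene ring.

Take the left side. Both molecules are built on a five-membered carbon ring that holds two double bonds and one saturated carbon. In the reactant the ring runs C4, C8, C6, C5, C9 and back to C4. C4 is the saturated ring atom. It carries a methyl group and a formyl group, and C2 is the carbon of that formyl group. C8 and C6 share one ring double bond, C5 and C9 the other. C9 carries a cyclopentyl group, while C8, C6 and C5 each carry one hydrogen.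

Now the right side. The ring atoms stand in the same sequence, and the methyl group is still on C4 and the cyclopentyl group still on C9. The formyl group is what has changed its place: it stands on C9, which has become the saturated ring atom and carries the cyclopentyl group and the formyl group side by side. C4 and C9 are direct neighbours in the ring, so the formyl carbon moves by one ring position. The formyl group itself comes through intact, with its hydrogen and its carbon-oxygen double bond.

Bond by bond, the account is short. C2-C9 forms and C2-C4 breaks; these are the one bond made and the one bond lost. The ring has to rearrange its double bonds around them. C4-C8 rises to a double bond, and C5-C6 rises to a double bond. C9-C5 drops to a single bond, and C6-C8 drops to a single bond. So the atom that gives up the formyl group, bearing the methyl group, ends up in a ring double bond, and the atom that receives it, bearing the cyclopentyl group, ends up saturated. The three ring hydrogens stay on their carbons throughout, and neither the methyl group nor the cyclopentyl ring takes part in any bond change as drawn.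

A bond's progress is the share made of its change in Wiberg bond order from end to end of the path; the energies, electronic, in the gas phase, at B3LYP-D3(BJ)/def2-SVP, count from the minimum at the reactant end of the path. 12.6 kcal/mol up to the saddle point, -2.1 kcal/mol from end to end of the path. The saddle point has C2-C9 at 1.87 Å (bond order 0.44) and C2-C4 at 1.86 Å (bond order 0.46). There the two forming and breaking bonds have come 48% of their way on the mean; in its class, 97 steps computed alike, the median is 50% and eight of ten lie between 48% and 52%: this step lies at the lower edge of that span, within a point of its end. These steps split at their median reaction energy, -1.7 kcal/mol: the half with the lower reaction energies has its saddle points at a median of 49%, the other half at 50%: within a point of each other: in this class the two halves do not part; this step is of the half with the lower reaction energies. Three classes computed alike, in the order of their median reaction energies, each with that median and with the median of how far the bonds have come at its saddle points: 85 steps of the kind a hydride shift from boron to carbon in the Lewis adduct of a borane and a carbonyl compound: -37.5 kcal/mol, 10%; 68 steps of the kind a [2+2] cycloaddition of two ketenes to a cyclobutane-1,3-dione: -27.8 kcal/mol, 39%; this step's own class, 97 steps: -1.7 kcal/mol, 50%. Within 2 points of the median of this step's class: there lie eight of ten or more of its steps, and so much a next step of the class has to allow for.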